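The drawing `C[N+:6](C)([CH2-:8])[CH2:1][CH2:5]C1CCC1>>C[N:6](C)[CH3:8].C1CC([CH:5]=[CH2:1])C1` sets out which groups sit at the reacting atoms. N6 bears a formal positive charge and carries two methyl groups beside C8 and C1; C8 is a methylene carbon with a formal negative charge, and C1 is a methylene carbon bonded to C5. C5 bears the cyclobutyl group, H5 and one further hydrogen. The step drawn here, read from left to right, is an alpha',beta elimination of a free ammonium ylide over five centres, the ylide carbon taking the beta hydrogen, giving an alkene and a tertiary amine. The reactant side holds one molecule, the ylide `[CH2-:8][N+:6](C)(C)[CH2:1][CH2:5]C1CCC1`, whose two formal charges stand on the neighbouring atoms N6 and C8, leaving the molecule as a whole neutral. The product side holds two molecules, trimethylamine `C[N:6](C)[CH3:8]` and vinylcyclobutane `[CH2:1]=[CH:5]C1CCC1`, and neither carries a formal charge. H5 is bonded to C5 on the left of the arrow and to C8 on the right: the bond H5-C8 forms and H5-C5 breaks. C1-N6 breaks in the same step, and this is the bond whose loss parts the two product molecules. C5-C1 rises to a double bond, with C1 as the terminal methylene of the alkene and C5 as the alkene carbon that bears the ring. C8, now holding the former H5, is a methyl group of the amine, and as drawn it cannot be told from the two methyl groups already on N6. For both reaction energies the reactant side's energy is taken off the product side's: a difference between the separate, relaxed molecules of the two sides; the class is one in which one molecule becomes two; geometries, harmonic frequencies and energies are all computed at B3LYP-D3(BJ)/def2-SVP in the gas phase; 298.15 K, every species an ideal gas at 1 atm. A correction of -14.8 kcal/mol leads from this step's reaction energy of -40.7 kcal/mol in electronic energy to -55.5 kcal/mol in free energy. One molecule ends as two, so vibration has turned into free motion: the entropy term alone comes to -12.4 kcal/mol; the rest of the correction, -2.4 kcal/mol, is zero-point energy and thermal enthalpy. Whatever the class, over 8,144 computed steps in which one molecule becomes two, the largest with 24 non-hydrogen atoms, the median correction is -15.1 kcal/mol, four in five from -17.1 kcal/mol to -13.3 kcal/mol; a step of an unknown class can go by this: take 15.1 kcal/mol off its electronic reaction energy, give or take 2.0 kcal/mol. The margin is too narrow for some kinds of splitting, though, which take off about 18 kcal/mol. Within the class, over 34 counted steps, the correction has its median at -14.8 kcal/mol; -15.4 kcal/mol to -14.6 kcal/mol holds four of five; this step's own correction lies inside that range. For a further step of the class: take 14.8 kcal/mol off its electronic reaction energy to obtain the one in free energy; margin 0.6 kcal/mol, as far as that range reaches from the median; it is the correction's spread that the margin measures: how accurate the reaction energy is at this level is another matter. For this step the coarser estimate is -55.8 kcal/mol, the computed value -55.5 kcal/mol: 0.3 kcal/mol away, inside the coarser rule's margin of 2.0 kcal/mol. With the class's median, -40.7 kcal/mol less 14.8 kcal/mol, the estimate for this step, -55.5 kcal/mol, meets the computed value to the tenth; here the class's rule comes nearer.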